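The bonds to be made and broken in `C/[N:5]=[CH:4]/[C:2](CC#N)=[C:6](C)[CH3:1]>>C[NH:5]/[CH:4]=[C:2](/CC#N)[C:6](C)=[CH2:1]` are H1-N5, which forms, and H1-C1, which breaks. As drawn, from left to right, this step is a [1,5] sigmatropic shift of hydrogen from a methyl group, cis to the imine carbon and facing the lone pair of nitrogen, to the nitrogen of a 1-azadiene, giving a dienamine. In the reactant, N5 carries a methyl group and is joined by a double bond to C4, a carbon bearing one hydrogen. C4 is joined by a single bond to C2, which bears a cyanomethyl group and stands in a double bond to C6. C6 bears two methyl groups, and C1 is the carbon of one of them, holding H1 and two further hydrogens. Along the chain from C1 to N5, C4-N5 drops to a single bond and C6-C2 drops to a single bond, while C2-C4 rises to a double bond and C1-C6 rises to a double bond. In the product `[CH2:1]=[C:6](C)/[C:2](=[CH:4]\[NH:5]C)CC#N`, N5 bears the former H1 beside its methyl group, and C1 has become a methylene end on C6. Counted from the reactant at its lowest located minimum: electronic energies, gas phase, geometries from B3LYP-D3(BJ)/def2-SVP throughout. From M06-2X/def2-TZVP to ωB97M-V/def2-TZVP this step's barrier goes from 31.7 kcal/mol to 32.0 kcal/mol: by +0.3 kcal/mol. In its class 193 steps are computed alike, median move +0.5 kcal/mol; eight of ten of those steps lie between +0.2 kcal/mol and +0.8 kcal/mol: this step lies inside that span. With the median of the class added, the barrier at M06-2X/def2-TZVP met the one at ωB97M-V/def2-TZVP within 0.3 kcal/mol in eight of ten or more of the counted steps; the same sum and allowance serve for a next step computed alike. With no median added, this step's two barriers, 31.7 kcal/mol and 32.0 kcal/mol, are 0.3 kcal/mol apart; after the median is added the sum, 32.2 kcal/mol, stands 0.2 kcal/mol away, within the allowance. This step is one of the 193 steps counted.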